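`C[C:1](=O)[O:2]/[CH:4]=[CH:8]\[CH:6]=[N:9]\c1cccc(Cl)c1`

N9-C1 has to be made and O2-C1 has to be broken in `C[C:1](=O)[O:2]/[CH:4]=[CH:8]\[CH:6]=[N:9]\c1cccc(Cl)c1>>C[C:1](=O)[N:9](c1cccc(Cl)c1)/[CH:6]=[CH:8]\[CH:4]=[O:2]`. As drawn, from left to right, this step is a 1,5-shift of an acyl group from oxygen to nitrogen. The reactant is the acetate of an enol. C1 is the carbonyl carbon of the acetyl group, bonded to a methyl group, to its carbonyl oxygen and to O2. O2 links that acetyl group to C4, one end of the three-carbon chain C4, C8, C6, in which each carbon carries one hydrogen. C4 and C8 share a double bond, and O2 on C4 and C6 on C8 stand cis across it. C8 and C6 are joined by a single bond. C6 is doubly bonded to N9, and this end of the chain is an imine. N9 carries a phenyl ring with a chlorine meta to the nitrogen, and that ring stands trans to C8 across the double bond. Neither structure has a formal charge on any atom. C1 keeps its methyl group and its carbonyl oxygen in the step. Four bonds of the chain change order as well. N9-C6 drops to a single bond. C6-C8 rises to a double bond. C8-C4 drops to a single bond. C4-O2 rises to a double bond. In the product, N9 is a tertiary amide nitrogen bearing the acetyl group, the chlorophenyl ring and C6, and O2 is the carbonyl oxygen of an aldehyde at C4. N9 and C4 stand cis across the new double bond. Barriers from the reactant at its lowest located minimum, in electronic energy, in the gas phase, on geometries optimised at B3LYP-D3(BJ)/def2-SVP. From B3LYP/def2-SVP to B3LYP-D3(BJ)/def2-SVP this step's barrier goes from 18.1 kcal/mol to 13.4 kcal/mol: by -4.7 kcal/mol. For that change the class's median is -2.5 kcal/mol over 96 steps computed alike; eight of ten lie between -4.8 kcal/mol and -0.6 kcal/mol; this step lies inside that span. A next step of this class computed alike: its barrier at B3LYP/def2-SVP plus the class's median, give or take 2.3 kcal/mol, is what to expect at B3LYP-D3(BJ)/def2-SVP: it held in eight of ten or more of these steps. This step's own sum, 15.6 kcal/mol, misses its barrier at B3LYP-D3(BJ)/def2-SVP by 2.2 kcal/mol: within the allowance; with nothing added the two barriers lie 4.7 kcal/mol apart; this step is one of the 96 steps counted.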